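`c1(ccc(F)cc1)[C@@H]1[C@H](C1(C)C)C(=O)N[CH2:2][c:6]1[c:7]([cH:4]ccc1)-[n:1]1[c:8]([CH3:5])nc[cH:9]1`

The molecule joins a phenyl ring to an imidazole ring by a single bond from N1 of the imidazole to C7 of the phenyl ring.

`c1(ccc(F)cc1)[C@@H]1[C@H](C1(C)C)C(=O)N[CH2:2][c:6]1[c:7]([cH:4]ccc1)-[n:1]1[c:8]([CH3:5])nc[cH:9]1`

At C6 the phenyl ring carries a methylene carbon, which leads through an amide to a cyclopropane ring bearing a pair of methyl groups on one carbon and a fluorophenyl group on another. The moving part is the bond N1-C7. No bond forms or breaks: this is a rotation about the bond between two aromatic rings, by way of the flat form. Next to the axis, C8 bears a methyl group, C9 bears a hydrogen, C6 bears a methylene carbon and C4 bears a hydrogen. Behind the geometries and energies stands OrbMol v2, which is a neural network potential. Going through the plane brings C8 past C4 and C9 past C6. A second flat form, C8 beside C6, was left out.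

The forecaster, given only the drawing and the motion, first took the methyl on C8 and the methylene on C6 as the bulky neighbours of the bond. It judged the stated flat form the easier of the two possible ones, because those groups pointed away from each other and left two moderate contacts of the methyl-against-hydrogen type instead of one severe contact between them. It reasoned that the imidazole splayed its substituents outward, which softened these contacts compared with a biphenyl, and that the rings could bend the bond and open the angles at C7 and N1 to relieve strain. It also held that conjugation across this carbon–nitrogen link was weak, leaving the flat form little electronic reward. From this it concluded that the start was strongly twisted, though short of perpendicular. It then supposed that the side chain sat over the imidazole face, with the amide hydrogen reaching towards the pi cloud or the free ring nitrogen, a contact lost near planarity that added a little to the steric cost. On these grounds it committed to a barrier of moderate height.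

The calculation follows the rotation through both minima. In the first minimum the angle between the two ring planes is about 75°, at the transition state 3°, in the second minimum about 80°. On the twist at the start the forecaster gave 72°, which is about 3° too narrow. The torsion angle C8-N1-C7-C6 measures 178° in the transition structure. The contacts named in the forecast appear at the crossing. At the saddle point, where C8 meets C4, H5···H4 is down to 1.96 Å. At the transition state, where C9 meets C6, H9···H2 is down to 1.79 Å. The bond and its neighbouring angle can be followed across the same path. N1-C7 runs from 1.43 Å through 1.44 Å in the transition state to 1.43 Å. The angle C9-N1-C7 goes from 127° through 126° at the saddle point to 126°. The energies complete the account. Barriers start from the starting form, in gas-phase electronic energy. The computation finds a barrier of 16.9 kcal/mol. One initial conformer lies behind the barrier. It also gives a barrier of 15.9 kcal/mol for the way back. The end lies 1.0 kcal/mol above the start. The potential imitates ωB97M-V/def2-TZVPD. For the barrier the forecast stood at 7.5 kcal/mol, 9.4 kcal/mol too low.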